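At the reactant end of the path two separate molecules stand side by side: the azide `N#CCN=[N+]=[N-]`, written with labels as `N#CC[N:4]=[N+:8]=[N-:2]`, and the enol ether `C/C=C/OC`, written with labels as `CO/[CH:3]=[CH:9]/C`. In the azide, N4 carries the cyanomethyl group and is joined to the central N8, which bears the formal positive charge. N8 is joined in turn to the terminal N2, which bears the formal negative charge. In the enol ether, C3 carries the methoxy group and C9 the methyl group, and the two carbons share a double bond with the substituents on opposite sides.

The product `CO[C@@H:3]1[C@@H:9](C)[N:2]=[N:8][N:4]1CC#N` is a ring of five atoms as drawn, made of C3, N4, N8, N2 and C9. Reading one structure against the other gives the list of changes. N4-C3 forms. N2-C9 forms. C3-C9 drops to a single bond, and N4-N8 drops to a single bond as well. No bond breaks as drawn. In the calculation the reacting atoms form a ring of five atoms at the transition state.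

The drawn structures leave several things open. Do the two new bonds close together, or one after the other? Where on the path does the transition state lie? How high is the barrier?

Two conventions are needed for the walk along the path: the bond orders are of Wiberg's kind, in the IAO basis, and barriers are counted from the complex of the two partners; unless something else is named they are given in electronic energy, in the gas phase, at B3LYP-D3(BJ)/def2-SVP.

The thing to look at near the start is the distance between each azide nitrogen and its carbon partner. In the calculation, 1% into the stretch of the path in which the bonds change, the electronic energy at B3LYP-D3(BJ)/def2-SVP in the gas phase stands at 11.0 kcal/mol above the complex of the two partners; N4-C3 is 2.61 Å long (bond order 0.04), N2-C9 is 2.57 Å long (0.06).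

The next place to examine is the top of the energy profile, with the same two contacts in view. There, 37% into that stretch the energy stands at 18.9 kcal/mol; N4-C3 is 2.30 Å long (bond order 0.23), N2-C9 is 2.09 Å long (0.39). On the location of the saddle point, the transition state comes at 37% of the stretch of the path in which the bonds change.

What of the sequence of the two closures over the whole stretch? Here the calculation finds that along the path N4-C3 lags behind N2-C9.

The height remains. The path's own top corresponds to a barrier in electronic energy above the complex of the two partners at B3LYP-D3(BJ)/def2-SVP in the gas phase that comes to 18.9 kcal/mol. A single-point energy on the same geometries gives a barrier in electronic energy above the complex of the two partners at ωB97M-V/def2-TZVP//B3LYP-D3(BJ)/def2-SVP in the gas phase that comes to 23.7 kcal/mol.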